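Which atoms of these two molecules end up bonded to each other, and what sits beside them? Begin with the groups on the reacting atoms, as the drawing has them: `FC(F)[C:8]#[N+:2][S-:7].C1C[C:9](=[O:3])CCO1>>FC(F)[C:8]1=[N:2][S:7][C:9]2(CCOCC2)[O:3]1`. As drawn, from left to right, this step is a 1,3-dipolar cycloaddition of a nitrile sulfide to a carbonyl group.

On the left, `FC(F)[C:8]#[N+:2][S-:7]` carries a difluoromethyl group on C8. C8 is triple-bonded to N2, which bears a formal positive charge, and N2 is bonded to S7, which bears a formal negative charge. Its partner, `[O:3]=[C:9]1CCOCC1`, is a six-membered cyclic ketone: C9 is the carbonyl carbon, double-bonded to O3. From C9 each side of the ring runs through two methylene groups to one ether oxygen.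

On the right stands a single molecule, `FC(F)[C:8]1=[N:2][S:7][C:9]2(CCOCC2)[O:3]1`, and it carries no formal charge. Two bonds form: C8-O3 and S7-C9. They close a five-membered ring of C8, N2, S7, C9 and O3. In that ring O3-C9 drops to a single bond, and C8-N2, triple on the left, is drawn as a double bond. C9 now bears O3, S7 and the two ring methylene groups, and it is the one atom shared by the new ring and the six-membered ring.

One set of geometries, optimised at B3LYP-D3(BJ)/def2-SVP, serves both levels; by reaction energy is meant the difference between the separate, relaxed molecules of the two sides; electronic energies in the gas phase are used throughout. At B3LYP-D3(BJ)/def2-SVP this step's reaction energy is -38.7 kcal/mol; at B3LYP-D3(BJ)/def2-TZVP it is -35.3 kcal/mol: a shift of +3.4 kcal/mol. Over 63 counted steps of this class, the same change of level shifts the reaction energy by +2.9 kcal/mol in the median, by +2.2 kcal/mol to +3.5 kcal/mol in eight of ten; this step is among those counted and lies inside that span. With a further step of this class in hand, its reaction energy at B3LYP-D3(BJ)/def2-SVP plus 2.9 kcal/mol stands for the one at B3LYP-D3(BJ)/def2-TZVP; 0.7 kcal/mol is the margin, that span's farthest reach from its median; that margin is on the change of level alone. On this step: -38.7 kcal/mol plus 2.9 kcal/mol gives -35.8 kcal/mol; the calculation at B3LYP-D3(BJ)/def2-TZVP has -35.3 kcal/mol; the two values lie 0.5 kcal/mol apart, inside the margin. This step's reaction energy is better taken from ωB97M-V/def2-TZVP, which on the same geometries gives -46.8 kcal/mol.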